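The bonds at stake can be read from the drawing `C[N+:4]([B-:2](F)(F)[CH2:3][C:9](C(F)F)=[CH2:8])=[CH2:1]>>C[N:4]([B:2](F)F)[CH2:1][CH2:8][C:9](C(F)F)=[CH2:3]`: C8-C1 has to form and C3-B2 has to break. As drawn, from left to right, this step is a transfer of the allyl group from boron to the imine carbon within the adduct of an allylborane with an imine, over a ring of six, giving an aminoborane. In the drawn adduct, B2 carries two fluorines and a formal negative charge, N4 carries a methyl group and a formal positive charge, and C1 is the methylene end doubly bonded to N4. C3 links B2 to C9, which bears the difluoromethyl group and the methylene end C8. Across the drawn step, C9-C3 rises to a double bond, C8-C9 drops to a single bond and N4-C1 drops to a single bond. C1, N4, B2, C3, C9 and C8 make up the ring of the transition state, which has the boat shape.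

How high is the barrier at this saddle point, and what does that figure mean? Which kind of energy is being quoted? How far does the figure move with the level of theory, and with the medium?

To fix the terms, unless something else is named, an energy here is an electronic energy at ωB97M-V/def2-TZVP on geometries from B3LYP-D3(BJ)/def2-SVP in the gas phase and a barrier is counted from the reactant at its lowest located minimum. The bare climb to the saddle point is a 20.4 kcal/mol barrier in electronic energy above the reactant at its lowest located minimum at ωB97M-V/def2-TZVP//B3LYP-D3(BJ)/def2-SVP in the gas phase.

Zero-point energy comes next, and the calculation places the step at a 20.3 kcal/mol barrier in electronic energy with zero-point energy above the reactant at its lowest located minimum at ωB97M-V/def2-TZVP//B3LYP-D3(BJ)/def2-SVP in the gas phase. Enthalpy is the next kind, with a 19.7 kcal/mol barrier in enthalpy above the reactant at its lowest located minimum at ωB97M-V/def2-TZVP//B3LYP-D3(BJ)/def2-SVP in the gas phase. The free energy in its harmonic form stands at a 21.2 kcal/mol barrier in free energy (harmonic, 1 atm) above the reactant at its lowest located minimum at ωB97M-V/def2-TZVP//B3LYP-D3(BJ)/def2-SVP in the gas phase. With its low modes treated separately, the step has a 21.1 kcal/mol barrier in free energy (low modes after Grimme, 1 atm) above the reactant at its lowest located minimum at ωB97M-V/def2-TZVP//B3LYP-D3(BJ)/def2-SVP in the gas phase.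

For a dissolved species, the standard state of a free energy is the reference concentration at which that free energy is quoted. On the molar standard state, the treatment of low modes yields a 21.1 kcal/mol barrier in free energy (low modes after Grimme, 1 M) above the reactant at its lowest located minimum at ωB97M-V/def2-TZVP//B3LYP-D3(BJ)/def2-SVP in the gas phase.

What do other levels make of the same geometries? One set of structures, the saddle point and the minima on both sides as optimised at B3LYP-D3(BJ)/def2-SVP, gives a barrier in electronic energy above the reactant at its lowest located minimum in the gas phase of 15.0 kcal/mol at B3LYP-D3(BJ)/def2-SVP, 16.8 kcal/mol at B3LYP/6-31G(d), 17.3 kcal/mol at B3LYP-D3(BJ)/def2-TZVP, 19.5 kcal/mol at M06-2X/6-311+G(d,p) and 20.4 kcal/mol at ωB97M-V/def2-TZVP.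

Two continuum media enter last. For the first of them, at B3LYP-D3(BJ)/def2-SVP, in electronic energy, a conductor-like polarizable continuum model of toluene in place of the gas phase raises the barrier, counted from the reactant at its lowest located minimum, by 1.7 kcal/mol. For the second, at B3LYP-D3(BJ)/def2-SVP, in electronic energy, a conductor-like polarizable continuum model of acetonitrile in place of the gas phase raises the barrier, counted from the reactant at its lowest located minimum, by 3.1 kcal/mol.

Where does the step lead? The path has a reaction energy that comes to -20.9 kcal/mol in electronic energy between the minima at the two ends of the path at ωB97M-V/def2-TZVP//B3LYP-D3(BJ)/def2-SVP in the gas phase. The calculation also yields a reaction energy that comes to -21.1 kcal/mol in electronic energy between the minima at the two ends of the path at B3LYP-D3(BJ)/def2-SVP in the gas phase.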